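`O=[S:6]1(=O)[CH2:1][CH:2]=[CH:5][C@@H:7]1Br`

Two oxygens sit on sulfur S6, and its two carbon neighbours differ: C1 is a methylene carbon, while C7 carries a bromine and one hydrogen and is a stereocentre. The reaction as drawn is `O=[S:6]1(=O)[CH2:1][CH:2]=[CH:5][C@@H:7]1Br>>O=[S:6]=O.Br/[CH:7]=[CH:5]/[CH:2]=[CH2:1]`. The step drawn here, read from left to right, is a cheletropic loss of sulfur dioxide from a 3-sulfolene to a diene. The reactant is a five-membered ring of S6, C1, C2, C5 and C7, with C2-C5 as its one carbon-carbon double bond. C1-S6 breaks and C7-S6 breaks, and S6 leaves with its two oxygens as sulfur dioxide. C2-C5 drops to a single bond, C1-C2 rises to a double bond and C5-C7 rises to a double bond. The other product is an open chain of four carbons with a methylene end at C1 and bromine at C7. The C5-C7 double bond is drawn trans, with bromine across from C2, and C7 is no stereocentre in this diene. The geometries are those optimised in the gas phase, and a solvent model enters by single-point energies on them; every barrier is taken from the reactant at its lowest located minimum; the barriers told here are electronic energies, all at B3LYP-D3(BJ)/def2-SVP. The barrier of this step is 18.0 kcal/mol in the gas phase, 18.8 kcal/mol in a conductor-like polarizable continuum model of toluene; that makes a shift of +0.8 kcal/mol. Across the 494 steps counted in this class, a median shift of +0.7 kcal/mol is found, and a span of +0.1 kcal/mol to +1.2 kcal/mol for eight of ten; this step belongs to those counted and lies within that span. Where a further step of this class comes in, add 0.7 kcal/mol to the value in the gas phase, and the result estimates that step's barrier in the conductor-like model of toluene; that estimate has a margin of 0.6 kcal/mol, the farthest that the span runs from its median; what the margin covers is the shift's spread among the counted steps, not a model's error; at 0.6 kcal/mol the margin is over half of the median's 0.7 kcal/mol: the rule says which way the barrier shifts rather than how far. On the present step 18.0 kcal/mol plus 0.7 kcal/mol comes out at 18.7 kcal/mol, while the conductor-like model of toluene gives 18.8 kcal/mol; the two lie 0.1 kcal/mol apart, inside the margin; with nothing added the gap would be 0.8 kcal/mol. On the same geometries the more reliable ωB97M-V/def2-TZVP gives this step a gas-phase barrier of 31.4 kcal/mol.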